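The first reaction is `C/[CH:12]=[CH:7]\N.[H]/N=[CH:4]/[O:5]C>>[H]/N=[CH:4]/[CH:7](N)[CH:12](C)[O:5]C`, and the second reaction is `N[CH:1]=[O:11].C=[CH:2]CCNC>>C=[C:2](CCNC)[CH:1](N)[OH:11]`. When methyl formimidate goes onto the aminopropene in one case and formamide takes up the butenyl methylamine in the other, which of the two barriers stands higher, and how far apart do they sit in electronic energy and then in free energy?

Start with the first reaction and what is on the page. The alkene is `C/[CH:12]=[CH:7]\N`, a three-carbon chain with a methyl group on C12 and a primary amine on C7; each of these two alkene carbons carries one hydrogen. The other reagent is methyl formimidate, `[H]/N=[CH:4]/[O:5]C`. Its central carbon C4 has one hydrogen, a double bond to an imine nitrogen that bears its own hydrogen, and a single bond to the methoxy oxygen O5.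

Now the changes, one bond at a time. C4-C7 forms, joining the imidate carbon to the alkene carbon that bears the amine. O5-C12 forms, placing the methoxy oxygen on the alkene carbon that bears the methyl group. C4-O5 breaks, and the methoxy group has left its old carbon. C7-C12 drops to a single bond, and the alkene is gone from the drawing. At the saddle point the reacting atoms C4, C7, C12 and O5 form a ring of four atoms. The product is `[H]/N=[CH:4]/[CH:7](N)[CH:12](C)[O:5]C`. C7 now holds the amine and the imine carbon C4, while C12 holds the methyl group and the methoxy group. The imine double bond stands on both sides of the arrow, and its nitrogen keeps its hydrogen. Every hydrogen in this reaction ends on the atom where it started.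

The second reaction starts from formamide, `N[CH:1]=[O:11]`: carbon C1 with one hydrogen, an amino group and a double bond to the oxygen O11. The other reagent is `C=[CH:2]CCNC`, a terminal alkene whose inner carbon C2 carries H2. A two-carbon chain runs from C2 to a secondary amine capped by a methyl group.

Here too the drawing can be read bond by bond. C1-C2 forms, linking the formamide carbon to the inner alkene carbon. C2-H2 breaks. O11-H2 forms, which puts that hydrogen on the oxygen. C1-O11 drops to a single bond, and the carbonyl group is gone from the drawing. At the saddle point the reacting atoms C1, C2, H2 and O11 form a ring of four atoms. The product is `C=[C:2](CCNC)[CH:1](N)[OH:11]`. C1 now holds one hydrogen, the amino group, a hydroxyl group and the alkene carbon C2. The terminal methylene is still double-bonded to C2, and the chain with the secondary amine comes through untouched.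

Now the two drawings next to each other. Both show a new carbon-carbon bond and a new bond to an oxygen. In the first reaction the group that moves is a methoxy group, and its oxygen lands on carbon. In the second reaction the atom that moves is a hydrogen, and it lands on oxygen. The first reaction uses up its alkene and keeps its imine; the second reaction uses up its carbonyl group and keeps its alkene. Hydrogens sit all over both drawings: on methyl groups, on alkene carbons and on nitrogen.

Side by side, in the second reaction a hydrogen is among the atoms whose bonds form or break, in the first reaction none is; both start from two molecules and end as one; the two are paired because their electronic barriers lie within 5.0 kcal/mol, their heavy atoms within three, they share no molecule and are not of one class.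

Each barrier is counted from the separated molecules; all stand at ωB97M-V/def2-TZVP on geometries from B3LYP-D3(BJ)/def2-SVP in the gas phase. Temperature 298.15 K; zero-point and thermal terms from a frequency calculation at B3LYP-D3(BJ)/def2-SVP.

For the first reaction, in kcal/mol: 69.4 in electronic energy, 69.4 with zero-point energy, 68.7 as an enthalpy, 81.8 as a free energy (harmonic, 1 atm), 80.2 as a free energy (low modes after Grimme, 1 M).

For the second reaction, in kcal/mol: 73.9 in electronic energy, 72.7 with zero-point energy, 71.8 as an enthalpy, 85.5 as a free energy (harmonic, 1 atm), 83.6 as a free energy (low modes after Grimme, 1 M).

At 298.15 K a move of the standard state from 1 atm to 1 M takes 1.9 kcal/mol (RT ln 24.46) off both free-energy barriers: two molecules become one saddle point in each reaction. Apart from the standard state, the last step moves the first reaction's barrier by +0.3 and the second's by 0.0 kcal/mol: the low modes' treatment after Grimme.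

In electronic energy the second reaction's barrier is the higher by 4.5 kcal/mol, in free energy (low modes after Grimme, 1 M) by 3.4 kcal/mol: the gap has shrunk by 1.1 kcal/mol. Step by step, the first reaction's barrier less the second's changes by +1.2 with zero-point energy, by +0.2 on the way to enthalpy, by -0.6 on the way to free energy and by +0.3 kcal/mol in the last step; a plus raises the first reaction's barrier against the second's. The largest of the four parts is that of zero-point energy; in 57 of every 100 pairs of this kind (a hydrogen at the changing bonds in one reaction alone; both from two molecules to one) chosen as this one is, computed alike, in which one step leads at all, the same step leads; zero-point energy and the step to free energy pull against each other. Adding zero-point energy moves the second reaction's barrier by -1.2 and the first reaction's by 0.0 kcal/mol: the second reaction's step is the lower.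

C2-H2 sits on the inner carbon of the alkene in the butenyl methylamine, next to the chain that carries the secondary amine.

Before anything changes the first reaction has twelve bonds to hydrogen as drawn, the second fourteen. Above 2,500 cm-1 the first reaction has twelve modes in the two separate molecules and twelve at the saddle point, the second fourteen and thirteen; in both the first count equals the number of bonds to hydrogen atoms; C2-H2, the one bond to hydrogen that breaks in the second reaction, stands beside one such mode that is missing at its saddle point; the first reaction has no bond to hydrogen that breaks and keeps every such mode. The first reaction's zero-point step has -0.6 from the modes above 2,500 cm-1 and +0.6 kcal/mol from all other modes together, the second's -5.0 and +3.8 kcal/mol: the part of the modes above 2,500 cm-1 is the lower in the second reaction. As in 67 of 100 pairs of this kind, the reaction with a hydrogen among the atoms whose bonds form or break has the lower zero-point step; this share is counted over all pairs of the kind, and asks only which zero-point step is the lower. The modes above 2,500 cm-1 are the stretches of the bonds to hydrogen; in the second reaction the hydrogen whose bond breaks has no such stretch at the saddle point, and that stretch's zero-point energy comes off the barrier; the modes above 2,500 cm-1 put 4.4 kcal/mol between the two zero-point steps, and all other modes together close 3.2 kcal/mol of that gap again.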